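This case turns on what a forecaster could and could not see. It had the structures of the reactants and of the product, the bonds that change, the level, the medium and the question asked; it had no number of the calculation.

The reaction as drawn is `CC[C:2](C)=[N+:7]=[N-:8].FC(F)[C:6]#[CH:3]>>CC[C@:2]1(C)[N:7]=[N:8][CH:3]=[C:6]1C(F)F`. The step drawn here, read from left to right, is a 1,3-dipolar cycloaddition of a diazo compound to an alkyne. Partner A is `CC[C:2](C)=[N+:7]=[N-:8]`, which bears C2, N7 and N8, and partner B is `[CH:3]#[C:6]C(F)F`, which bears C3 and C6.

The drawing can be read directly. C2 carries a methyl group and an ethyl group and is joined to N7, which is joined to the terminal N8. In partner B, C3 is the terminal alkyne carbon with its hydrogen, and C6 is the internal one, bearing the difluoromethyl group. Two bonds form, C2-C6 and N8-C3, and they close a five-membered ring that runs through C2, N7, N8, C3 and C6. In the drawn product, N7 and N8 share a double bond, as do C3 and C6, while C2-N7 has dropped from a double to a single bond, and C2 is a ring carbon that keeps both of its alkyl groups.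

From these structures the forecaster reasoned that the difluoromethyl group would make the alkyne electron-poor. It reasoned that electrons would flow from C2 toward the alkyne, and it judged C2 the most nucleophilic site. The forecaster expected C2-C6 to be the shorter of the two forming bonds at the transition state, since it took that bond to join the most nucleophilic and the most electrophilic sites, though it was probably mistaken about C6, as the electrophilic end of such an alkyne is usually the terminal carbon, C3. It expected N8-C3 to be the longer one. It argued that the groups on C2 and C6 would keep the carbon-carbon distance from getting very short, and it concluded that the two lengths would be fairly similar. The forecaster reasoned that turning two pi bonds into two sigma bonds would be strongly exothermic, and that the transition state would therefore come early. It thought that the groups at both termini would raise the free-energy barrier somewhat, even when counted from the complex of the two partners.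

Now the calculation. The path has a single stage, and at the transition state the reacting atoms form a ring of five atoms. For the carbon-carbon contact, the optimised saddle point has C2-C6 measuring 2.36 Å at the transition state, against C2-C6 measuring 1.50 Å at the product end of the path. The blind forecast of 2.25 Å for C2-C6 at the transition state proved 0.11 Å too short, which counts as a hit. The other forming bond appears in the same structure with N8-C3 measuring 2.29 Å, against N8-C3 measuring 1.43 Å at the product end of the path. On the nitrogen-carbon distance, the blind forecast of 2.45 Å for N8-C3 at the transition state proved 0.16 Å too long. The guess that C2-C6 would be the shorter of the two forming bonds did not hold.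

How far have the two forming bonds come at the saddle point? Charges are IAO charges and bond orders are Wiberg bond orders in the IAO basis, at B3LYP-D3(BJ)/def2-SVP. The bond order of C2-C6 at the transition state, 0.24, and that of N8-C3, 0.26, are about the same. Around the rest of the ring the structure carries a C2-N7 bond order of 1.32 at the transition state, a C6-C3 bond order of 2.57 and an N7-N8 bond order of 2.27. Measured as progress, C2-C6 has covered 25% of the way to its product bond order, and N8-C3 has covered 23% of the way to its product bond order. C2-C6 and N8-C3 are about equally far along at the transition state. The two forming bonds have made 24% of their change in bond order on average at the transition state, and the calculation adds a synchronicity of 0.96 at the transition state. The blind forecast that the transition state would be early holds: the transition state is early.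

The frontier orbitals of the separate partners come next. The gap from the HOMO of partner A to the LUMO of partner B at B3LYP-D3(BJ)/def2-SVP, 5.2 eV, is smaller than the gap from the HOMO of partner B to the LUMO of partner A at B3LYP-D3(BJ)/def2-SVP, 7.4 eV. Charge has moved as well by the saddle point: partner A has given up 0.17 e of charge at the transition state, and partner B has taken up 0.17 e of charge at the transition state.

Energies enter here, and the level is ωB97M-V/def2-TZVP//B3LYP-D3(BJ)/def2-SVP in the gas phase, the energies are given in free energy (low modes after Grimme, 1 atm) and a barrier is counted from the complex of the two partners, unless something else is named. The calculation assigns the step a -52.8 kcal/mol reaction energy in free energy (low modes after Grimme, 1 atm) between the minima at the two ends of the path at ωB97M-V/def2-TZVP//B3LYP-D3(BJ)/def2-SVP in the gas phase. The distortion of the partners is the next question. The electronic distortion energy of partner B at B3LYP-D3(BJ)/def2-SVP in the gas phase, 10.9 kcal/mol, is smaller than that of partner A, 12.6 kcal/mol. Against that stands an electronic interaction energy of -19.9 kcal/mol between the two distorted partners at the transition state at B3LYP-D3(BJ)/def2-SVP in the gas phase. What remains to be settled is the height of the barrier. Level after level on the same structures (the saddle point and the minima on both sides, from B3LYP-D3(BJ)/def2-SVP), the barrier in free energy (low modes after Grimme, 1 atm) above the complex of the two partners in the gas phase reads 12.8 kcal/mol at B3LYP-D3(BJ)/def2-SVP, 13.9 kcal/mol at B3LYP-D3(BJ)/def2-TZVP, 13.5 kcal/mol at M06-2X/6-311+G(d,p), 15.4 kcal/mol at M06-2X/def2-TZVP and 14.2 kcal/mol at ωB97M-V/def2-TZVP. The blind forecast of 23.0 kcal/mol for the barrier in free energy (low modes after Grimme, 1 atm) above the complex of the two partners at ωB97M-V/def2-TZVP//B3LYP-D3(BJ)/def2-SVP in the gas phase proved 8.8 kcal/mol too high.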